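Which bonds have to be made in `N#CC[N:6]=[N+:3]=[N-:9].COB(OC)[C:1]#[CH:2]>>COB(OC)[c:1]1[n:6](CC#N)[n:3][n:9][cH:2]1`? Two of them, N6-C1 and N9-C2, and the drawing marks none that breaks. The step drawn here, read from left to right, is a 1,3-dipolar cycloaddition of an azide to an alkyne. What is each molecule? On the left you have an organic azide, `N#CC[N:6]=[N+:3]=[N-:9]`, with a chain of three nitrogen atoms. N6 stands at one end of that chain and bears a methylene group, which in turn carries a cyano group. N3 in the middle has the formal plus charge, and N9 at the other end has the formal minus charge and bears nothing else. The partner, `[CH:2]#[C:1]B(OC)OC`, is an alkyne with C1 and C2 joined by the triple bond. What sits at those two carbons? C1 bears a boron atom with two methoxy groups on it, and C2 bears a hydrogen. What is new in `COB(OC)[c:1]1[cH:2][n:9][n:3][n:6]1CC#N`? You now find a five-membered ring of N6, N3, N9, C2 and C1, with the boron group on a carbon bonded to N6, and the formal charges of the azide are gone. Geometries from B3LYP-D3(BJ)/def2-SVP; on them electronic energies in the gas phase, barriers from the complex of the two partners. This step's barrier is 16.5 kcal/mol at B3LYP-D3(BJ)/def2-SVP and 21.8 kcal/mol at ωB97M-V/def2-TZVP: it moves by +5.3 kcal/mol. The class's own record, 93 steps computed alike: a median move of +3.9 kcal/mol, eight of ten from +3.0 kcal/mol to +5.0 kcal/mol: this step lies over the upper end of that span. Take the barrier at B3LYP-D3(BJ)/def2-SVP of a next step computed alike and add the median of its class; the barrier at ωB97M-V/def2-TZVP should lie within 1.1 kcal/mol of that: in the class itself that held for eight of ten or more of the steps. With no median added, this step's two barriers, 16.5 kcal/mol and 21.8 kcal/mol, are 5.3 kcal/mol apart; the sum comes to 20.4 kcal/mol with the median, 1.4 kcal/mol away: outside the allowance. This step belongs to the 93 steps counted.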